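In `[N-:6]=[N+:2]=[O:4].Clc1ccccc1C[C:5]#[CH:3]>>Clc1ccccc1C[c:5]1[n:6][n:2][o:4][cH:3]1`, you have to make O4-C3 and N6-C5, and no atom loses a neighbour. The step drawn here, read from left to right, is a 1,3-dipolar cycloaddition of nitrous oxide to an alkyne. What are the two molecules? One is `[N-:6]=[N+:2]=[O:4]`, a chain of three atoms: N6 carries the formal negative charge, N2 the formal positive charge, and O4 stands at the other end, with N2-N6 and O4-N2 both drawn double. And the other? It is `[CH:3]#[C:5]Cc1ccccc1Cl`, with its triple bond, C3-C5, at the end of a chain: C3 bears one hydrogen, and C5 bears a methylene group. That methylene links to a benzene ring, and chlorine stands on the ring carbon next to the one bearing the methylene. What is new in the product? In `Clc1ccccc1C[c:5]1[cH:3][o:4][n:2][n:6]1` a ring runs through C5, N6, N2, O4 and C3; C3 now bears O4 and its hydrogen, while C5 now bears N6 and the methylene. Gas phase, electronic energies, barriers from the separated molecules; the geometries come from B3LYP-D3(BJ)/def2-SVP. This step's barrier reads 23.9 kcal/mol at B3LYP-D3(BJ)/def2-SVP and 26.8 kcal/mol at B3LYP-D3(BJ)/def2-TZVP, a move by +2.9 kcal/mol. The class's own record, 119 steps computed alike: a median move of +3.2 kcal/mol, eight of ten from +2.9 kcal/mol to +3.5 kcal/mol: this step lies at the lower edge of that span. For a next step of this class computed alike, add the class's median to its barrier at B3LYP-D3(BJ)/def2-SVP and allow 0.3 kcal/mol either way for the barrier at B3LYP-D3(BJ)/def2-TZVP: no fewer than eight of ten counted steps lay within the allowance. Taken as it is, this step's barrier at B3LYP-D3(BJ)/def2-SVP misses the one at B3LYP-D3(BJ)/def2-TZVP by 2.9 kcal/mol; the sum with the median is 27.1 kcal/mol, 0.3 kcal/mol the distance left: within the allowance. This step is itself among the 119 steps counted.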